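The reactions drawn as `C[CH:9]=[CH2:10].O=[N+]([O-])c1cccc([C:6](=[O:4])[O:5][OH:2])c1>>C[C@H:9]1[CH2:10][O:2]1.O=[N+]([O-])c1cccc([C:6]([OH:4])=[O:5])c1` and `FC(F)(F)[CH:9]=[CH2:10].O=[N+]([O-])c1cccc([C:6](=[O:4])[O:5][OH:2])c1>>FC(F)(F)[C@H:9]1[CH2:10][O:2]1.O=[N+]([O-])c1cccc([C:6]([OH:4])=[O:5])c1` use one oxidant, the peroxy acid `[O:4]=[C:6]([O:5][OH:2])c1cccc([N+](=O)[O-])c1`, and differ in one group. That group stands on C9, one of the two alkene carbons that form a new bond to O2: a methyl group in `[CH2:10]=[CH:9]C`, a trifluoromethyl group in `[CH2:10]=[CH:9]C(F)(F)F`. C10, the methylene end, carries no substituent. In the same step, C9-O2 and C10-O2 form, O2-O5 breaks, O2-H2 breaks, H2-O4 forms, C10-C9 and C6-O4 drop to single bonds and C6-O5 rises to a double bond.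

The forecaster reasoned that the peroxy acid would take electron density from the alkene. It reasoned that a methyl group would make the double bond a better partner for that oxygen, and that a trifluoromethyl group would pull density out of it. The forecaster expected the methyl member to have the lower barrier, and it expected a clear gap to the trifluoromethyl member.

Unless something else is named, barriers are counted from the separated molecules and given in electronic energy, in the gas phase, at ωB97M-V/def2-TZVP//B3LYP-D3(BJ)/def2-SVP. The blind forecast that the methyl member would have the lower barrier holds: the barrier in electronic energy above the separated molecules at ωB97M-V/def2-TZVP//B3LYP-D3(BJ)/def2-SVP in the gas phase for the trifluoromethyl member, 27.6 kcal/mol, is higher than that for the methyl member, 20.8 kcal/mol. On the size of the difference, the blind forecast of 5.0 kcal/mol for the gap by which the methyl member would lie below the other, both barriers taken in electronic energy above the separated molecules at ωB97M-V/def2-TZVP//B3LYP-D3(BJ)/def2-SVP in the gas phase, came out 1.8 kcal/mol too small, which counts as a hit. In the calculation, the barrier in electronic energy above the separated molecules at ωB97M-V/def2-TZVP//B3LYP-D3(BJ)/def2-SVP in the gas phase of the trifluoromethyl member lies 6.8 kcal/mol above that of the methyl member. Set beside it, the barrier in electronic energy above the separated molecules at B3LYP-D3(BJ)/def2-SVP in the gas phase for the trifluoromethyl member, 16.5 kcal/mol, is higher than that for the methyl member, 10.6 kcal/mol.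

What, then, do the two transition states look like? The methyl member has C10-O2 at 2.08 Å and C9-O2 at 2.11 Å and H2-O4 at 1.64 Å and O2-H2 at 1.01 Å and O2-O5 at 1.82 Å at the transition state of the methyl member. The trifluoromethyl member has C10-O2 at 2.06 Å and C9-O2 at 1.97 Å and H2-O4 at 1.54 Å and O2-H2 at 1.04 Å and O2-O5 at 1.85 Å at the transition state of the trifluoromethyl member. The group that was changed stands on C9. The bond to ask about next is C9-O2. Here C9-O2 at the transition state of the trifluoromethyl member, 1.97 Å, is shorter than that bond at the transition state of the methyl member, 2.11 Å. The two members are about the same in the C10-O2 distance and the O2-H2 distance, all at the transition state. Within each member the two new carbon-oxygen bonds can be set side by side: C10-O2 at the transition state of the methyl member, 2.08 Å, and C9-O2, 2.11 Å, are about the same, while C9-O2 at the transition state of the trifluoromethyl member, 1.97 Å, is shorter than C10-O2, 2.06 Å.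

The bonds within each member can now be set against one another. The bond orders are of Wiberg's kind, in the IAO basis, at B3LYP-D3(BJ)/def2-SVP. At the transition state of the methyl member, C10-O2 and C9-O2 are about equally far along, and C9-O2 is further along than H2-O4 at the transition state of the methyl member. The trifluoromethyl member comes next: C9-O2 and C10-O2 are about equally far along at the transition state of the trifluoromethyl member, and H2-O4 and O2-H2 are about equally far along at the transition state of the trifluoromethyl member. For the oxygen-oxygen bond O2-O5, at the transition state of the methyl member, O2-O5 is further along than H2-O4, and at the transition state of the trifluoromethyl member, H2-O4 is less advanced than O2-O5. Across the step, the mean share of their change in bond order that the several forming and breaking bonds have made at the transition state of the trifluoromethyl member, 32%, is larger than that at the transition state of the methyl member, 26%. How evenly the bonds change is a separate question: the synchronicity at the transition state of the trifluoromethyl member, 0.78, is larger than that at the transition state of the methyl member, 0.72. The transition state is early in both members. At the product end, the reaction energy in electronic energy between the separate, relaxed molecules of the two sides at ωB97M-V/def2-TZVP//B3LYP-D3(BJ)/def2-SVP in the gas phase for the methyl member, -51.5 kcal/mol, is lower than that for the trifluoromethyl member, -49.6 kcal/mol.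

The hydrogen in transit remains. H2-O4 at the transition state of the methyl member, 1.64 Å, is longer than that bond at the transition state of the trifluoromethyl member, 1.54 Å. Does the H2-O4 distance at the transition state go along with the barrier here? In this pair the lower barrier in electronic energy above the separated molecules at ωB97M-V/def2-TZVP//B3LYP-D3(BJ)/def2-SVP in the gas phase goes with the longer H2-O4 distance at the transition state.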